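Bonds first, and here is the step on the board: `Cl[C:9](=[CH2:7])[CH:2]=[O:1].CO[C:3](C)=[CH2:6]>>CO[C@@:3]1(C)[O:1][CH:2]=[C:9](Cl)[CH2:7][CH2:6]1`. We have to make two bonds, C7-C6 and O1-C3. Along the way, C2-O1 drops to a single bond, C7-C9 drops to a single bond, C6-C3 drops to a single bond, and C9-C2 rises to a double bond. O1, C2, C9, C7, C6 and C3 end up in a ring of six atoms. The chlorine stays on C9, and C3 keeps its methoxy and methyl groups. The calculated transition state is endo, with the methyl group as the reference.

As drawn, from left to right, this step is a hetero-Diels-Alder reaction of a heterodiene with an alkene.

Now the questions. How high is this barrier? In which kind of energy do we quote it? From which starting point do we count it?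

We fix our convention: unless something else is named, barriers are counted from the separated molecules and given in electronic energy, in the gas phase, at ωB97M-V/def2-TZVP//B3LYP-D3(BJ)/def2-SVP. The calculation gives the saddle point a 17.0 kcal/mol barrier at ωB97M-V/def2-TZVP//B3LYP-D3(BJ)/def2-SVP in the gas phase, in electronic energy, above the separated molecules.

Now we walk through the kinds of energy, one at a time, keeping the separated molecules as our zero. Zero-point energy is the vibrational energy a molecule keeps even in its lowest quantum state. With that term included, we write an 18.7 kcal/mol barrier at ωB97M-V/def2-TZVP//B3LYP-D3(BJ)/def2-SVP in the gas phase, in electronic energy with zero-point energy, above the separated molecules. Next on the board goes an 18.1 kcal/mol barrier at ωB97M-V/def2-TZVP//B3LYP-D3(BJ)/def2-SVP in the gas phase, in enthalpy, above the separated molecules. Free energy comes after it, as a 31.6 kcal/mol barrier at ωB97M-V/def2-TZVP//B3LYP-D3(BJ)/def2-SVP in the gas phase, in free energy (harmonic, 1 atm), above the separated molecules. Turning to the treatment of the low modes, we have a 32.2 kcal/mol barrier at ωB97M-V/def2-TZVP//B3LYP-D3(BJ)/def2-SVP in the gas phase, in free energy (low modes after Grimme, 1 atm), above the separated molecules. The standard state is the remaining change, and the entry is a 30.3 kcal/mol barrier at ωB97M-V/def2-TZVP//B3LYP-D3(BJ)/def2-SVP in the gas phase, in free energy (low modes after Grimme, 1 M), above the separated molecules.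

Now the starting point. The two partners can also be taken from the complex they form, the minimum at the reactant end of the path. Counted from there, the same saddle point carries a 16.4 kcal/mol barrier at ωB97M-V/def2-TZVP//B3LYP-D3(BJ)/def2-SVP in the gas phase, in electronic energy, above the complex of the two partners. In free energy, from that same zero, we note a 19.3 kcal/mol barrier at ωB97M-V/def2-TZVP//B3LYP-D3(BJ)/def2-SVP in the gas phase, in free energy (low modes after Grimme, 1 M), above the complex of the two partners.

How far apart do the two zeros lie? Counted from the complex of the two partners the barrier in electronic energy at B3LYP-D3(BJ)/def2-SVP in the gas phase is 2.6 kcal/mol higher than counted from the separated molecules. The depth of the complex is no sharp number here: in a double-zeta basis close partners borrow each other's basis functions, and that lowers both the complex and the transition state by a few kcal/mol against the separated molecules.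

Where does the step lead? The product is `CO[C@:3]1(C)[CH2:6][CH2:7][C:9](Cl)=[CH:2][O:1]1`, with O1-C3 and C7-C6 in its ring. The step has a -32.5 kcal/mol reaction energy at B3LYP-D3(BJ)/def2-SVP in the gas phase, in electronic energy, between the minima at the two ends of the path. The path has a -36.0 kcal/mol reaction energy at ωB97M-V/def2-TZVP//B3LYP-D3(BJ)/def2-SVP in the gas phase, in electronic energy, between the minima at the two ends of the path.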